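The substrate is an allyl vinyl ether whose oxygen-bearing carbon also carries a cyclopropyl ring; the product is an open-chain aldehyde with a disubstituted alkene next to that ring.

`C1CC1[C@@H:5]([O:9][CH:8]=[CH2:4])[CH:6]=[CH2:7]>>C1CC1/[CH:5]=[CH:6]/[CH2:7][CH2:4][CH:8]=[O:9]`

As drawn, C4-C7 forms and O9-C5 breaks, and the reacting atoms make up a ring of six atoms in a chair shape at the transition state.

The IAO charges on the labelled atoms, at B3LYP-D3(BJ)/def2-SVP, in e, each at the reactant end of the path, at the transition state and at the product end: C4 -0.37, -0.33, -0.29; C8 0.07, 0.13, 0.27; O9 -0.34, -0.44, -0.37; C5 0.10, 0.03, -0.12; C6 -0.13, -0.16, -0.15; C7 -0.29, -0.22, -0.23.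

O9 is the ether oxygen of the drawing, bonded to the vinyl carbon on one side and to the cyclopropyl-bearing carbon on the other, and it ends as the oxygen of the aldehyde group. In the calculation, the largest shift toward negative charge among the labelled atoms on the way to the transition state is O9's: 0.10 e.

About half of the shift in charge on the labelled atoms is done by the transition state.

The Wiberg bond orders (IAO basis, at B3LYP-D3(BJ)/def2-SVP) of the bonds that change, again at the reactant end of the path, the transition state and the product end: C4-C7 0.00, 0.26, 0.99; O9-C5 0.91, 0.40, 0.00; C8-O9 1.07, 1.38, 1.94; C5-C6 1.00, 1.32, 1.89; C4-C8 1.88, 1.55, 0.99; C6-C7 1.97, 1.60, 1.03.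

O9-C5 is the single bond between the ether oxygen and the stereocentre that holds the cyclopropyl ring; C4-C7 joins the two terminal methylene carbons, one of the vinyl group and one of the allyl group. By the computed bond orders, at the transition state O9-C5, which breaks, has gone through 57% of its change in bond order, the most among the bonds that form or break, and C4-C7, which forms, through 26%, the least.

The transition state has a single imaginary frequency of 364i cm-1; the stretching of the two forming and breaking bonds in that mode is shared about evenly: C4-C7 51%, O9-C5 49%.

Reactant end of the path, transition state, product end: in that order, the sum of the Wiberg orders of the changing bonds that end at one atom: O9 (O9-C5 and C8-O9): 1.98, 1.78, 1.94, the transition state's the lowest of the three.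

For this rearrangement of the vinyl ether into the aldehyde the calculation gives a 30.2 kcal/mol barrier in electronic energy above the reactant at its lowest located minimum at ωB97M-V/def2-TZVP//B3LYP-D3(BJ)/def2-SVP in the gas phase.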